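`CC(C)C/[CH:8]=[CH:3]/[CH2:2][B:7](Cl)Cl`

What happens to the bonds when boron moves from C2 to C8 in this molecule, and how high is the climb?

Good question, and the drawing is the place to begin: `CC(C)C/[CH:8]=[CH:3]/[CH2:2][B:7](Cl)Cl>>CC(C)C[C@H:8]([CH:3]=[CH2:2])[B:7](Cl)Cl`. Read the left side carefully. B7 carries two chlorines and is bonded to C2, a methylene carbon. C2 is bonded to C3, and C3 is joined by a double bond to C8. C8 carries the isobutyl group. On the right side, B7 sits on C8 beside the isobutyl group, and C2 and C3 carry the double bond. So B7-C8 forms and B7-C2 breaks, while C2-C3 rises to a double bond and C3-C8 drops to a single bond.

The step drawn here, read from left to right, is a 1,3-borotropic shift of an allylboron compound.

Before any numbers, let us see what a forecaster reasoned from the structures alone. The forecaster reasoned that the electrons would reorganise in one concerted motion. The two boron-carbon bonds should then change together, and the path should show one stage with no intermediate. The forecaster reasoned that breaking and forming would be coupled through a single cyclic array, so the transition state should be central. For the height, the forecaster assumed an easy shift that would need no charge separation. It reasoned that the two chlorines would donate lone-pair density into the empty boron orbital. That should make boron less avid for the alkene and should lift the barrier somewhat. A slightly uphill step should weigh in as well. The forecaster judged these effects against each other to arrive at a figure.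

Now let us follow the path itself, with two conventions settled. Unless something else is named, barriers are counted from the minimum at the reactant end of the path and given in electronic energy, in the gas phase, at B3LYP-D3(BJ)/def2-SVP. For the bonds, by bond order is meant the Wiberg bond order in the IAO basis. On the outline of the path, the blind forecast that the path would run in one stage holds: the path has a single stage.

Where does the transition state lie? The transition state lies at 66% of the stretch of the path in which the bonds change. The bonds to inspect there are B7-C8 and B7-C2. 66% of the way along the stretch of the path in which the bonds change, the electronic energy at B3LYP-D3(BJ)/def2-SVP in the gas phase lies 24.1 kcal/mol above the minimum at the reactant end of the path; B7-C8 measures 1.75 Å (bond order 0.64), B7-C2 measures 1.85 Å (0.56). About its place on the path, the blind forecast that the transition state would be central holds: judged by how far the bond changes have come at the transition state, 55% on average (under 40% early, over 60% late), the transition state is central; the per cent of the stretch says where it lies on the way, which is another measure.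

How far has each bond to B7 come along the stretch? B7-C8 has made half of its change by 58% of the stretch of the path in which the bonds change, and B7-C2 has made half of its change by 68% of that stretch. As for the sequence, the blind forecast that the two bonds would change together along the path has the numbers leaning against it: they put B7-C8 ahead, though not by enough on every measure for a firm call.

For the height of the climb, the calculation gives a barrier that comes to 21.0 kcal/mol above the minimum at the reactant end of the path, in electronic energy at ωB97M-V/def2-TZVP//B3LYP-D3(BJ)/def2-SVP in the gas phase. Beside it stands a barrier that comes to 24.1 kcal/mol above the minimum at the reactant end of the path, in electronic energy at B3LYP-D3(BJ)/def2-SVP in the gas phase. The blind forecast of 16.0 kcal/mol for the barrier in electronic energy above the minimum at the reactant end of the path at B3LYP-D3(BJ)/def2-SVP in the gas phase proved 8.1 kcal/mol too low.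

Then look at B7-C8 and B7-C2 once more. 99% of the way along the stretch of the path in which the bonds change, the electronic energy at B3LYP-D3(BJ)/def2-SVP in the gas phase lies 12.1 kcal/mol above the minimum at the reactant end of the path; B7-C8 measures 1.57 Å (bond order 0.93), B7-C2 measures 2.55 Å (0.12). The point at 99% of that stretch is not the path's end: its energy stands 8.1 kcal/mol above the minimum at the product end of the path. The step carries a reaction energy that comes to 4.0 kcal/mol between the minima at the two ends of the path, in electronic energy at B3LYP-D3(BJ)/def2-SVP in the gas phase.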